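Before any number appears, take a good look at the step on today's board: `C1CCC([c:2]2[n:9][n:1][cH:8][n:7][n:5]2)C1.CO[C:6]#[CH:10]>>CO[C:6]1=[CH:10][C@H:8]2[N:1]=[N:9][C@:2]1(C1CCCC1)[N:5]=[N:7]2`. The forecaster's first thought on seeing these structures was that the ring should be short of electrons and that electrons would flow from the alkyne into the ring.

Partner A is `[cH:8]1[n:1][n:9][c:2](C2CCCC2)[n:5][n:7]1`, which bears N1, C2, N5, N7, C8 and N9, and partner B is `[CH:10]#[C:6]OC`, which bears C6 and C10. The step drawn here, read from left to right, is a Diels-Alder reaction of an azine with an alkyne.

You can read the changes straight off the drawing. C8-C10 and C2-C6 are the two new bonds. N1-N9 and N7-N5 rise to double bonds, while C8-N1, C8-N7, N5-C2 and N9-C2 drop to single bonds and C10-C6 drops from a triple to a double bond. As for the substituents, C2 carries the cyclopentyl group, C8 a hydrogen, C6 the methoxy group and C10 a hydrogen.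

What would somebody make of those groups with only the drawing in hand? The forecaster reasoned that the methoxy group on C6 would push electron density onto C10 and make C10 the nucleophilic end. C8 with its hydrogen was thought to be the more electrophilic ring carbon. The forecaster concluded that C10 should pair with C8. It expected the cyclopentyl group on C2 to push C2-C6 apart. The forecaster pictured C8-C10 as the short contact at the transition state and C2-C6 as the long one.

And how high should the climb be? The forecaster reasoned that a ring bearing a hydrogen and an alkyl group should react readily. It expected the methoxy-bearing alkyne to lower the barrier further by narrowing the frontier gap. It judged that the lack of strong electron-withdrawing groups on the ring would keep the barrier from being very low. Where on the path should the transition state lie? The forecaster reasoned that it should come early because the reaction would be strongly exothermic and one bond would have barely begun.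

Now let us turn to the calculation, and start with the height. Before any energy, note that here the level is ωB97M-V/def2-TZVP//B3LYP-D3(BJ)/def2-SVP in the gas phase, energies are told in electronic energy with zero-point energy and a barrier is measured from the separated molecules, save where something else is named. The geometry level on its own gives a barrier that comes to 12.8 kcal/mol in electronic energy above the separated molecules at B3LYP-D3(BJ)/def2-SVP in the gas phase. The figure to judge is a barrier that comes to 18.4 kcal/mol in electronic energy with zero-point energy above the separated molecules at ωB97M-V/def2-TZVP//B3LYP-D3(BJ)/def2-SVP in the gas phase. The blind forecast of 15.0 kcal/mol for the barrier in electronic energy with zero-point energy above the separated molecules at ωB97M-V/def2-TZVP//B3LYP-D3(BJ)/def2-SVP in the gas phase came out 3.4 kcal/mol too low.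

What goes into that climb? The electronic distortion energy of partner B at B3LYP-D3(BJ)/def2-SVP in the gas phase, 11.9 kcal/mol, is smaller than that of partner A, 16.9 kcal/mol. Set against this stands an electronic interaction energy of -15.9 kcal/mol between the two distorted partners at the transition state at B3LYP-D3(BJ)/def2-SVP in the gas phase. And the step as a whole? The calculation gives a reaction energy that comes to -45.8 kcal/mol in electronic energy with zero-point energy between the separate, relaxed molecules of the two sides at ωB97M-V/def2-TZVP//B3LYP-D3(BJ)/def2-SVP in the gas phase.

Next, look at the geometry, one new bond at a time. The product has a C8-C10 distance of 1.49 Å at the product end of the path. The optimised saddle structure shows a C8-C10 distance of 2.13 Å at the transition state. The forecast of 2.05 Å for C8-C10 came out 0.08 Å too short, which counts as a hit.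

Now the other new bond. The product has a C2-C6 distance of 1.50 Å at the product end of the path. The same saddle structure shows a C2-C6 distance of 2.30 Å at the transition state. The forecast of 2.60 Å for C2-C6 came out 0.30 Å too long.

How far have the bonds come at that point? By bond order is meant the Wiberg bond order in the IAO basis, by charge the IAO charge, at B3LYP-D3(BJ)/def2-SVP. Around C8 the ring has a C8-N7 bond order of 1.25 at the transition state and a C8-N1 bond order of 1.26. Around C2 you find an N5-C2 bond order of 1.24 and an N9-C2 bond order of 1.26. The two nitrogen pairs stand at an N7-N5 bond order of 1.59 and an N1-N9 bond order of 1.57. The alkyne carbons have a C10-C6 bond order of 2.37. For the new bonds, C8-C10 stands at 32% of its change in bond order, and C2-C6 stands at 25% of its change in bond order. On average the two forming bonds stand at 29% of their change in bond order. The blind forecast that the transition state would be early holds: the saddle point is early.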